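The structures as drawn place an acetyl group, a methyl group and a trifluoromethyl group on the reacting atoms: `CC(=O)[C:8]#[N+:6][N-:4]C.FC(F)(F)[C:1]#[CH:7]>>CC(=O)[c:8]1[n:6][n:4](C)[cH:7][c:1]1C(F)(F)F`. One reactant, `CC(=O)[C:8]#[N+:6][N-:4]C`, is a chain of three reacting atoms, C8, N6 and N4. C8 carries the acetyl group through its carbonyl carbon and is joined to N6 by a triple bond. N6 bears the formal positive charge and has no substituent. N4 bears the formal negative charge and the methyl group. The other reactant, `FC(F)(F)[C:1]#[CH:7]`, is an alkyne whose triple bond joins C1 and C7. C1 carries the trifluoromethyl group, and C7 carries the one hydrogen of the alkyne.

The product is `CC(=O)[c:8]1[n:6][n:4](C)[cH:7][c:1]1C(F)(F)F`. As drawn, it is a pyrazole, a five-membered ring with two adjacent nitrogens. Its ring takes three atoms from one reactant and two from the other. Two bonds form in the same step. C8-C1 joins the carbon bearing the acetyl group to the carbon bearing the trifluoromethyl group. N4-C7 joins the nitrogen bearing the methyl group to the carbon bearing the hydrogen. The acetyl and trifluoromethyl groups therefore stand on adjacent ring carbons, and N6 lies between C8 and N4. The product is drawn neutral, with the formal charges of N6 and N4 gone.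

How high is the barrier of this step?

Each number in a solvent rests on single points at the gas-phase geometries, in electronic energy at B3LYP-D3(BJ)/def2-SVP, and is set against the gas phase; the barrier is counted from the complex of the two partners; up to 0.5 kcal/mol counts as about the same. The calculation finds a barrier of 9.1 kcal/mol in the gas phase. For acetonitrile, the conductor-like model lowers the barrier by 1.0 kcal/mol; SMD lowers it by 1.2 kcal/mol. C7 keeps its hydrogen from the alkyne to the product. For toluene, the conductor-like model lowers the barrier by 0.6 kcal/mol; SMD lowers it by 0.4 kcal/mol: the second counts as about the same as in the gas phase. N4 keeps its methyl group in the product. In the conductor-like model the barrier comes out about the same in acetonitrile and in toluene: 0.4 kcal/mol apart. By charge is meant the IAO charge. The labelled atoms are C8, N6 and N4 of the chain and C1 and C7 of the alkyne: C8-C1 and N4-C7 form between them, and C8-N6 and C1-C7, triple as drawn in the reactants, are ring bonds in the product. Signs aside, the labelled atoms bear 0.11 e less charge at the transition state than at the reactant end of the path. Take 100 steps computed alike whose labelled atoms bear over 0.10 e less charge, signs aside, at the transition state: acetonitrile in the conductor-like model lowers the barrier in 31 of them, leaves it about the same in 36 and raises it in 33; this step is among the 31 with the lower barrier; in SMD acetonitrile lowers this step's barrier.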